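`C[C:2]1([O:7][C:8](=O)C#N)C[CH2:5]1`

The bonds to be made and broken lie among C2, C5, O7 and C8 of `C[C:2]1([O:7][C:8](=O)C#N)C[CH2:5]1>>C[C:2](C[CH2:5][C:8](=O)C#N)=[O:7]`. The bonds that change in this step: a carbon-carbon bond forms, a carbon-carbon bond breaks, a carbon-oxygen bond breaks and a carbon-oxygen single bond becomes a double bond; the members of its class, steps that start from one molecule, drawn from two public data sets and recomputed here, share this pattern. In the steps of one class the same bonds change and the same ones share an atom; the members have at most 10 non-hydrogen atoms.

The reactant is a cyclopropane ester. Its three-membered carbon ring holds C2, C5 and an unlabelled methylene carbon. C5 is a methylene end of that ring, bonded to C2 on one side and to the unlabelled carbon on the other. C2 is the quaternary ring carbon: beyond its two ring bonds, it bears a methyl group and O7. O7 is the single-bonded ester oxygen, the bridge between C2 and C8. C8 is the carbonyl carbon of the ester, and it also bears a doubly bonded oxygen and a cyano group. Between reactant and product, C5-C8 forms, C2-C5 breaks and opens the three-membered ring, C8-O7 breaks, and C2-O7 rises to a double bond. At the saddle point, the reacting atoms C2, C5, C8 and O7 form a ring of four atoms. The product is an open chain: C2 is now a ketone carbon with O7 as its carbonyl oxygen, and C8, now the carbonyl carbon of an acyl cyanide, bears C5 in place of O7.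

In this class one molecule passes through the saddle point; its barriers here are measured from the minimum at the reactant end of the path, at B3LYP-D3(BJ)/def2-SVP, gas phase, on that level's own geometries and harmonic frequencies. The energy that vibrations keep at absolute zero, the zero-point energy, differs between starting point and saddle point: that difference is added to the electronic barrier. -2.3 kcal/mol: that is the correction of this step, whose barrier is 63.0 kcal/mol in electronic energy and 60.7 kcal/mol with zero-point energy. 101 of this class's steps give a median correction of -3.2 kcal/mol; their middle four fifths span -4.4 kcal/mol to -2.2 kcal/mol; the step told here lies inside that range. Taking 3.2 kcal/mol off the electronic barrier of each of these steps gave the one with zero-point energy to within 1.2 kcal/mol in at least four cases in five: the margin to keep. Applied here the rule yields 59.8 kcal/mol, the calculation 60.7 kcal/mol; that leaves 0.9 kcal/mol, which is inside the margin.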